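How high is the barrier of this step, and how much does that number depend on the level of theory?

Let us start with the ring of atoms in which the bonds change, and for that we need the step itself: `COc1ccccc1[C:8]#[N+:5][O-:7].Cl[CH:4]=[CH2:1]>>COc1ccccc1[C:8]1=[N:5][O:7][CH2:1][C@H:4]1Cl`. At the saddle point the reacting atoms C8, N5, O7, C1 and C4 form a ring of five atoms. The step drawn here, read from left to right, is a 1,3-dipolar cycloaddition of a nitrile oxide to an alkene.

Now read the drawing slowly. On the left, C8 carries the methoxyphenyl group and is triply bonded to N5, and N5 is bonded to O7. N5 bears a formal positive charge and O7 a formal negative one. The partner is chloroethene: C4 bears the chlorine, C1 is the methylene end, and a double bond joins them. On the right, C8-C4 forms and O7-C1 forms, so the three atoms C8, N5 and O7 are tied to the two carbons of the partner. C4-C1 drops to a single bond. C8-N5 is drawn as a double bond on the right, and the formal charges are gone.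

Now to the calculation. The saddle point and the minima on both sides were optimised at B3LYP-D3(BJ)/def2-SVP in the gas phase. Every other level is a single-point energy on those same geometries. That leaves some plain questions. What does going to each other level do to the barrier? What barrier does each level give? And what reaction energy goes with each of them? Here the level is B3LYP-D3(BJ)/def2-SVP in the gas phase, energies are told in electronic energy and a barrier is measured from the separated molecules, save where something else is named.

Take the shifts one level at a time, starting from the geometry's own level. The next level keeps the same basis set. Going from B3LYP-D3(BJ)/def2-SVP to B3LYP/def2-SVP//B3LYP-D3(BJ)/def2-SVP, in electronic energy in the gas phase, raises the barrier, counted from the separated molecules, by 7.9 kcal/mol. The level after that changes the functional and the basis set at once. Going from B3LYP-D3(BJ)/def2-SVP to M06-2X/6-311+G(d,p)//B3LYP-D3(BJ)/def2-SVP, in electronic energy in the gas phase, raises the barrier, counted from the separated molecules, by 5.3 kcal/mol. The remaining level keeps that functional and takes another basis set. Going from B3LYP-D3(BJ)/def2-SVP to M06-2X/def2-TZVP//B3LYP-D3(BJ)/def2-SVP, in electronic energy in the gas phase, raises the barrier, counted from the separated molecules, by 8.3 kcal/mol.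

With the shifts in hand, we can go to the barriers themselves, in the same order. The calculation starts from a barrier of 10.2 kcal/mol in electronic energy above the separated molecules at B3LYP-D3(BJ)/def2-SVP in the gas phase. Next comes a barrier of 18.1 kcal/mol in electronic energy above the separated molecules at B3LYP/def2-SVP//B3LYP-D3(BJ)/def2-SVP in the gas phase. Then the step shows a barrier of 15.5 kcal/mol in electronic energy above the separated molecules at M06-2X/6-311+G(d,p)//B3LYP-D3(BJ)/def2-SVP in the gas phase. The series closes with a barrier of 18.5 kcal/mol in electronic energy above the separated molecules at M06-2X/def2-TZVP//B3LYP-D3(BJ)/def2-SVP in the gas phase.

Now the two ends of the step, the product set against the separate reactants. The geometry's own level yields a reaction energy that comes to -42.4 kcal/mol in electronic energy between the separate, relaxed molecules of the two sides at B3LYP-D3(BJ)/def2-SVP in the gas phase. Next comes a reaction energy that comes to -34.7 kcal/mol in electronic energy between the separate, relaxed molecules of the two sides at B3LYP/def2-SVP//B3LYP-D3(BJ)/def2-SVP in the gas phase. Then the step shows a reaction energy that comes to -47.0 kcal/mol in electronic energy between the separate, relaxed molecules of the two sides at M06-2X/6-311+G(d,p)//B3LYP-D3(BJ)/def2-SVP in the gas phase. The series closes with a reaction energy that comes to -43.3 kcal/mol in electronic energy between the separate, relaxed molecules of the two sides at M06-2X/def2-TZVP//B3LYP-D3(BJ)/def2-SVP in the gas phase.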